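`Cl[C:8]#[N+:7][O-:9].COC(=O)[C:2]#[C:3]C(F)(F)F`

The bonds C8-C2 and O9-C3 have to be made, and the triple bonds C8-N7 and C2-C3 have to give way to ring bonds, in `Cl[C:8]#[N+:7][O-:9].COC(=O)[C:2]#[C:3]C(F)(F)F>>COC(=O)[c:2]1[c:8](Cl)[n:7][o:9][c:3]1C(F)(F)F`. The step drawn here, read from left to right, is a 1,3-dipolar cycloaddition of a nitrile oxide to an alkyne. The nitrile oxide `Cl[C:8]#[N+:7][O-:9]` has the chain C8, N7, O9: C8 carries a chlorine atom and is triple-bonded to N7, N7 bears the formal positive charge, and O9, singly bonded to N7, bears the formal negative charge. C8 and O9 are the two ends of this chain, and each of them takes up one of the new bonds. The alkyne `COC(=O)[C:2]#[C:3]C(F)(F)F` has its triple bond between C2 and C3, and neither carbon carries a hydrogen atom. C2 bears the methyl ester group, attached through its carbonyl carbon, and C3 bears the trifluoromethyl group, so the two alkyne carbons are differently substituted. As drawn, the partners join in one orientation: C8 bonds to C2, the carbon with the ester group, and O9 bonds to C3, the carbon with the trifluoromethyl group. The reacting atoms are thus five: C2, C3, C8, N7 and O9. The chlorine atom, the ester group and the trifluoromethyl group are substituents on them and have no changing bond of their own. The product `COC(=O)[c:2]1[c:8](Cl)[n:7][o:9][c:3]1C(F)(F)F` holds a new five-membered ring, closed through C8-C2 and O9-C3, with N7 and O9 still bonded to each other; C8 bears the chlorine atom, C2 the ester group and C3 the trifluoromethyl group, and the formal charges of the nitrile oxide are gone. On geometries from B3LYP-D3(BJ)/def2-SVP throughout: electronic energies in the gas phase, with barriers from the separated molecules. This step's barrier reads 3.1 kcal/mol at B3LYP-D3(BJ)/def2-SVP and 7.1 kcal/mol at ωB97M-V/def2-TZVP, a move by +4.0 kcal/mol. In its class, 107 steps computed alike, the same change comes to +4.4 kcal/mol in the median and to between +3.4 kcal/mol and +6.1 kcal/mol in eight of ten: this step lies inside that span. The barrier at B3LYP-D3(BJ)/def2-SVP with the class's median added came within 1.7 kcal/mol of the barrier at ωB97M-V/def2-TZVP in eight of ten or more of these steps: allow for as much on a next step of the class. Held against this step: the sum, 7.5 kcal/mol, lies 0.4 kcal/mol from the barrier at ωB97M-V/def2-TZVP, 7.1 kcal/mol: inside the allowance.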